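The bonds to be made and broken can be read straight from the labelled reaction: `C[Si](C)(C)[C:8](C(=[OH+])[CH:7]=[CH2:4])=[CH2:9]>>C[Si](C)(C)[C:8]1=C(O)[CH+:7][CH2:4][CH2:9]1`. One new bond has to form, C4-C9, and no bond breaks outright. C4-C7 drops to a single bond, and C8-C9 drops to a single bond.

Now the starting cation, part by part. At its centre stands a carbon double-bonded to an oxygen, and that oxygen carries a hydrogen and the positive charge as drawn. On one side of this central carbon hangs a vinyl arm: C7 holds one hydrogen and is double-bonded to C4, a terminal methylene. On the other side hangs C8, which bears the trimethylsilyl group and is double-bonded to C9, a second terminal methylene. So I have two alkene arms on one carbon, and their outer ends are C4 and C9. Tie those two ends to each other and the chain bites its own tail.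

The product as drawn is `C[Si](C)(C)[C:8]1=C(O)[CH+:7][CH2:4][CH2:9]1`, with a ring of five atoms: C4, C7, the central carbon, C8 and C9. Walk round that ring and note what the drawing now shows. C4 and C9 are now ring methylenes joined to each other. C8 still carries the silyl group, and it is now drawn double-bonded to the ring carbon with the oxygen. That oxygen is a neutral hydroxyl group and keeps its hydrogen. The positive charge is drawn on C7, next door to the hydroxyl carbon. Silicon keeps all its bonds, and no hydrogen moves anywhere in this step.

How high is the pass between these two structures?

Energies are electronic, at B3LYP-D3(BJ)/def2-SVP; the barrier is counted from the minimum at the reactant end of the path; each number in a solvent rests on single points at the gas-phase geometries and is set against the gas phase; 0.5 kcal/mol or less counts as about the same. For this ring closure the calculation finds a barrier of 14.6 kcal/mol in the gas phase. The conductor-like model raises the barrier by 0.2 kcal/mol in acetonitrile and raises it by 0.1 kcal/mol in toluene: both count as about the same as in the gas phase. SMD lowers the barrier by 0.9 kcal/mol in acetonitrile and lowers it by 0.8 kcal/mol in toluene. For acetonitrile SMD leaves the barrier 1.1 kcal/mol below the conductor-like model's, the larger of the two gaps between the models. By charge is meant the IAO charge. The labelled atoms are the four carbons C4, C7, C8 and C9 of the two alkene arms as drawn, and the bonds that change at them are C4-C9, which forms, and C4-C7 and C8-C9, which each drop to a single bond. At the transition state the labelled atoms bear about as much charge, signs aside, as at the reactant end of the path. In every 100 steps computed alike whose labelled atoms bear about as much charge, signs aside, at the transition state, acetonitrile in the conductor-like model lowers the barrier in 51, raises it in 16 and leaves it about the same in 33: this step belongs to the 33 with about the same barrier; in SMD acetonitrile lowers this step's barrier.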